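Start with what hangs on the reacting atoms in this reaction: `C1CC1[C:9]([CH:5]=[CH2:7])=[N+:2]=[N-:3]>>C1CC1[C:9]1=[CH:5][CH2:7][N:3]=[N:2]1`. The step drawn here, read from left to right, is a 1,5-electrocyclisation of a vinyldiazo compound to a 3H-pyrazole. On the left, C9 is the diazo carbon: it bears a cyclopropyl ring, the nitrogen pair N2 and N3, and the vinyl group made of C5 and C7. N2 is drawn with a positive formal charge and the end nitrogen N3 with a negative one. C5 carries one hydrogen, and C7 is a methylene end with two hydrogens and no other group. On the right stands a five-membered ring, closed through C9, C5, C7, N3 and N2. The new bond is C7-N3. No bond breaks as drawn. C7-C5 drops to a single bond, C5-C9 rises to a double bond, and the double bond between the diazo carbon and its nitrogen is drawn single. Both formal charges are gone. All energies are electronic energies in the gas phase; reaction energies are differences between the reactant and the product, each at its lowest located minimum; one set of geometries, optimised at B3LYP-D3(BJ)/def2-SVP, serves both levels. For this step the calculation gives a reaction energy of -9.1 kcal/mol at B3LYP-D3(BJ)/def2-SVP and of -16.3 kcal/mol at ωB97M-V/def2-TZVP; the shift is -7.2 kcal/mol. Among the 97 steps counted for this class, the median shift is -6.7 kcal/mol, with eight of ten between -7.8 kcal/mol and -5.7 kcal/mol; this step is among those counted and lies inside that span. For a further step of this class, the reaction energy at ωB97M-V/def2-TZVP is estimated as the one at B3LYP-D3(BJ)/def2-SVP less 6.7 kcal/mol, give or take 1.1 kcal/mol, as far as that span reaches from the median; what the margin covers is the shift's spread among the counted steps, not the error of either level. Applied to this step, the rule turns -9.1 kcal/mol into -15.8 kcal/mol (less 6.7 kcal/mol); at ωB97M-V/def2-TZVP the calculation gives -16.3 kcal/mol, 0.5 kcal/mol away, inside the margin.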